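Exam question: for the step drawn below, what does each level of theory give for the barrier when all the geometries come from a single level?

One molecule, `[H]/[N:4]=[CH:7]\C`, has C7 bearing a methyl group and a hydrogen, with a double bond to N4, which bears a hydrogen of its own. The other molecule, `C[N:3](C)[CH2:9][CH3:2]`, has N3 bearing two methyl groups and an ethyl chain. In that chain C9 is the methylene carbon on N3, and C2 is the terminal methyl carbon, which holds H2. The reaction as drawn is `[H]/[N:4]=[CH:7]\C.C[N:3](C)[CH2:9][CH3:2]>>[CH2:2]=[CH2:9].C[CH:7]([NH2:4])[N:3](C)C`.

Reading the two sides against each other, N3-C7 forms and H2-N4 forms, while C2-H2 breaks and C9-N3 breaks. C7-N4 drops to a single bond and C9-C2 rises to a double bond. H2 thus passes from C2 to N4, and N3 passes from C9 to C7. At the saddle point the reacting atoms N3, C7, N4, H2, C2 and C9 form a ring of six atoms.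

The saddle point and the minima on both sides were optimised at B3LYP-D3(BJ)/def2-SVP. The levels M06-2X/def2-TZVP and ωB97M-V/def2-TZVP are single points on those geometries. Two questions are open: what does each change of level do to the barrier of this saddle point, and how high is the barrier at each level?

What follows is electronic energy at B3LYP-D3(BJ)/def2-SVP in the gas phase wherever nothing else is named, with each barrier counted from the separated molecules.

Taking the single-point levels in turn, going from B3LYP-D3(BJ)/def2-SVP to M06-2X/def2-TZVP//B3LYP-D3(BJ)/def2-SVP, in electronic energy in the gas phase, raises the barrier, counted from the separated molecules, by 2.0 kcal/mol. For the remaining level, going from B3LYP-D3(BJ)/def2-SVP to ωB97M-V/def2-TZVP//B3LYP-D3(BJ)/def2-SVP, in electronic energy in the gas phase, raises the barrier, counted from the separated molecules, by 3.7 kcal/mol.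

How high, then, is the saddle point at each level? With the saddle point and the minima on both sides kept as optimised at B3LYP-D3(BJ)/def2-SVP, the barrier in electronic energy above the separated molecules in the gas phase comes to 46.6 kcal/mol at B3LYP-D3(BJ)/def2-SVP, 48.5 kcal/mol at M06-2X/def2-TZVP and 50.2 kcal/mol at ωB97M-V/def2-TZVP.

What remains is the energy between the two sides of the reaction. The calculation assigns this step a reaction energy of 6.3 kcal/mol in electronic energy between the separate, relaxed molecules of the two sides at B3LYP-D3(BJ)/def2-SVP in the gas phase. The next level brings a reaction energy of 5.1 kcal/mol in electronic energy between the separate, relaxed molecules of the two sides at M06-2X/def2-TZVP//B3LYP-D3(BJ)/def2-SVP in the gas phase. The remaining level brings a reaction energy of 5.6 kcal/mol in electronic energy between the separate, relaxed molecules of the two sides at ωB97M-V/def2-TZVP//B3LYP-D3(BJ)/def2-SVP in the gas phase.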